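`CO[C@@H:2]1[C:1](=O)[CH:3]=[C:6]1c1ccc(Cl)cc1`

The methoxy group sits on C2, beside one hydrogen, and the para-chlorophenyl group sits on the neighbouring C6, in the reaction `CO[C@@H:2]1[C:1](=O)[CH:3]=[C:6]1c1ccc(Cl)cc1>>CO/[CH:2]=[C:6](/c1ccc(Cl)cc1)[CH:3]=[C:1]=O`. The step drawn here, read from left to right, is an electrocyclic ring opening of a cyclobutenone to a vinylketene.

The reactant holds a four-membered ring. In this ring, C1 is joined to C2 and C3, and C6 is joined to the same two atoms, C2 and C3. C1 is the carbonyl carbon, and it carries no hydrogen. C2 is the one saturated ring atom and a stereocentre as drawn, and it stands between the carbonyl carbon C1 and the aryl-bearing C6. The methoxy oxygen is therefore attached to a carbon next to the carbonyl group. C3 bears one hydrogen and is joined to C6 by the double bond of the ring, so that double bond has the carbonyl carbon on one end and the para-chlorophenyl group on the other.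

The bond C1-C2 breaks. C1-C3 rises to a double bond. C6-C2 rises to a double bond. C3-C6 drops to a single bond. No pair of atoms that was unbonded in the reactant becomes bonded in the product, and the ring is gone.

New in the vinylketene is the cumulated run of two double bonds from C3 through C1 to the carbonyl oxygen. Also new is an open-chain double bond between C2 and C6, with the methoxy group at one end and the para-chlorophenyl group at the other, drawn trans to each other. The stereocentre at C2 is gone, and C2 now bears the methoxy group and its hydrogen on a doubly bonded carbon.

Counted from the reactant at its lowest located minimum; in this class one molecule passes through the saddle point; all at B3LYP-D3(BJ)/def2-SVP in the gas phase, the geometries and harmonic frequencies too. Vibrations keep half a quantum each even at absolute zero: the zero-point energy; its change on the way to the saddle point goes into the barrier. In electronic energy 33.2 kcal/mol, with zero-point energy 31.3 kcal/mol: this reaction's correction comes to -1.9 kcal/mol. In the 606 reactions counted for this class the median correction is -1.7 kcal/mol, four in five from -1.9 kcal/mol to -1.5 kcal/mol. A margin of 0.2 kcal/mol around the electronic barrier less 1.7 kcal/mol took in at least four in five of these reactions: keep it for a further reaction. 33.2 kcal/mol less 1.7 kcal/mol leaves 31.5 kcal/mol; computed: 31.3 kcal/mol; the gap, 0.2 kcal/mol, lies inside the margin.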